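The bonds that have to be made and broken carry their atom labels in the reaction as drawn: `[BH3-:3][NH3+:7].CC(C)(c1ccccn1)[CH:4]=[O:1]>>[BH2:3][NH2:7].CC(C)(c1ccccn1)[CH2:4][OH:1]`. As drawn, from left to right, this step is a transfer of two hydrogens from an amine borane to a carbonyl group.

Two bonds form in this case, H7-O1 and H3-C4, and two bonds break, H7-N7 and B3-H3. The hydrogen H3 starts on boron and ends on carbon, while the hydrogen H7 starts on nitrogen and ends on oxygen. Each of the two hydrogens thus changes its partner within the same step, and each of the two molecules gives or takes a hydrogen at two of its atoms.

The amine borane `[BH3-:3][NH3+:7]` has a single bond between B3 and N7. B3 carries three hydrogens, H3 among them, and N7 carries three hydrogens, H7 among them. Hydrogens are the sole substituents on these two atoms, and as drawn B3 bears a formal negative charge and N7 a formal positive charge.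

The second molecule, `CC(C)([CH:4]=[O:1])c1ccccn1`, is an aldehyde, with C4 as its carbonyl carbon and O1 as its carbonyl oxygen. O1 is bonded to C4 alone, through a double bond. C4 bears one hydrogen, and its remaining neighbour is a quaternary carbon. That carbon holds two methyl groups and a pyridine ring. The pyridine ring has six ring atoms, one of them nitrogen, and it is attached through the ring carbon next to that nitrogen. The methyl groups and the ring thus stand one atom removed from C4, and none of their bonds changes as drawn.

On the product side, C4-O1 drops to a single bond. C4 now carries the former H3 beside its original hydrogen, and O1 carries the former H7, which makes `CC(C)(CO)c1ccccn1` a primary alcohol. The other product is `[BH2:3][NH2:7]`, in which B3 and N7 have two hydrogens each and the drawing shows neither formal charge. The line between B3 and N7 is drawn single on both sides of the arrow.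

Counted from the complex of the two partners, the energies are electronic, at B3LYP-D3(BJ)/def2-SVP in the gas phase; how far a bond has come is measured by the share made of its change in Wiberg bond order from end to end of the path. The step has a barrier of 7.7 kcal/mol and a reaction energy of -20.0 kcal/mol. At the saddle point H7-O1 measures 1.40 Å (bond order 0.26), H3-C4 measures 1.40 Å (bond order 0.41), H7-N7 measures 1.13 Å (bond order 0.63) and B3-H3 measures 1.36 Å (bond order 0.53). On the mean the four forming and breaking bonds have come 36% of their way at the saddle point; the 148 steps of its class computed alike show a median of 38%, eight of ten between 34% and 40%: this step lies inside that span. Halved at the median of their reaction energies, -16.1 kcal/mol, these steps show a median of 37% at the saddle points of the more downhill half and of 39% in the other half: in this class the bonds have come less far at the saddle points of the more downhill steps; this step is of the more downhill half. Three classes computed alike, in the order of their median reaction energies, each with that median and with the median of how far the bonds have come at its saddle points: 47 steps of the kind a 1,3-dipolar cycloaddition of a nitrile ylide to an alkyne: -91.4 kcal/mol, 16%; this step's own class, 148 steps: -16.1 kcal/mol, 38%; 697 steps of the kind an electrocyclic ring opening of a cyclobutenone to a vinylketene: -1.1 kcal/mol, 59%. On a next step of this step's class allow for 4 points to either side of the class's median: eight of ten or more of its steps lie within that; less far the more downhill that next step is.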